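`C/[CH:6]=[CH:2]\c1cccc(C#N)c1.C[C:4](=[O:10])[O:3][OH:5]>>C[C@H:6]1[C@@H:2](c2cccc(C#N)c2)[O:5]1.C[C:4]([OH:10])=[O:3]`

`C[Si](C)(C)/[CH:2]=[CH:6]\C.C[C:4](=[O:10])[O:3][OH:5]>>C[Si](C)(C)[C@H:2]1[C@@H:6](C)[O:5]1.C[C:4]([OH:10])=[O:3]`

One class holds both reactions shown: taken from left to right as drawn, either one is an epoxidation of an alkene by a peracid (the Prilezhaev reaction).

The 3-cyanophenyl member and the trimethylsilyl member start from the same peracid and end in the same carboxylic acid, and in each the alkene carries a methyl group on C6. On the left-hand side of the 3-cyanophenyl member, the alkene with its 3-cyanophenyl group on C2 stands beside the peracid. On the left-hand side of the trimethylsilyl member, the alkene with its trimethylsilyl group on C2 stands beside that same peracid. The right-hand side of each member holds two separate molecules, the epoxide and the carboxylic acid. In the peracid the chain runs C4, O3, O5, H5, and O10 is the carbonyl oxygen on C4.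

The bond changes are the same in both members. C6-O5 and C2-O5 are new on the right, and they close a three-membered ring of C2, C6 and O5. H5-O10 is new as well: O10 is the hydroxyl oxygen of the acid on the right. O5-H5 and O5-O3 are gone. C6-C2 drops to a single bond, C4-O10 drops to a single bond, and O3-C4 rises to a double bond.

The group that changes stands on C2, an atom whose bonds change. In the 3-cyanophenyl member a carbon of the benzene ring is bonded directly to C2 on each side, and the cyano group stands further off, meta to that carbon. In the trimethylsilyl member silicon is bonded directly to C2 on each side, and its three methyl groups stand further off.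

What is compared throughout is the electronic reaction energy in the gas phase; two reaction energies within 1.0 kcal/mol of each other are too close to call; otherwise the more negative one is named as the lower; the same structures, those optimised at B3LYP-D3(BJ)/def2-SVP, are used at both levels; for both members the reaction energy is taken between the separate, relaxed molecules of the two sides, right-hand side less left-hand side.

At B3LYP-D3(BJ)/def2-SVP the 3-cyanophenyl member shows a reaction energy of -49.6 kcal/mol, the trimethylsilyl member one of -46.4 kcal/mol: the 3-cyanophenyl member is lower in reaction energy by 3.2 kcal/mol.

At B3LYP-D3(BJ)/def2-TZVP the reaction energy of the 3-cyanophenyl member is -46.5 kcal/mol and that of the trimethylsilyl member -43.8 kcal/mol, so that the 3-cyanophenyl member lies 2.7 kcal/mol lower.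

The trimethylsilyl member's reaction energy less the 3-cyanophenyl member's equals the energy of an exchange on paper, in which the trimethylsilyl member's reaction runs forwards and the 3-cyanophenyl member's backwards.

The step from B3LYP-D3(BJ)/def2-SVP to B3LYP-D3(BJ)/def2-TZVP changes the reaction energy of the 3-cyanophenyl member by +3.1 kcal/mol and that of the trimethylsilyl member by +2.6 kcal/mol: the difference goes from +3.2 kcal/mol to +2.7 kcal/mol, a change of 0.5 kcal/mol.

From 492 reactions of this class 756 pairs were formed and counted: the median shift of a reaction energy is 2.8 kcal/mol in size, the median change of a difference 0.2 kcal/mol; eight in ten differences change by 0.5 kcal/mol or less; of 418 pairs with a lower member at B3LYP-D3(BJ)/def2-SVP, that member is still the lower at B3LYP-D3(BJ)/def2-TZVP in 401, the other one in none, and the call is too close in 17; the pairs counted for the class include this pair.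

For one more pair from the class, the difference at B3LYP-D3(BJ)/def2-TZVP can be put equal to the one at B3LYP-D3(BJ)/def2-SVP, a rule that is off by 0.5 kcal/mol or less eight times out of ten; of the 418 ranked pairs the ranking survives in 401; for a single reaction energy the median shift is 2.8 kcal/mol: at least twice a difference's 0.2 kcal/mol; what is measured is the change of level, not the error of either level.

For this pair the rule is off by 0.5 kcal/mol, a miss within the 0.5 kcal/mol that covers eight pairs in ten; at B3LYP-D3(BJ)/def2-SVP as at B3LYP-D3(BJ)/def2-TZVP, the lower reaction energy belongs to the 3-cyanophenyl member.

How often such an estimate holds was counted on some computed cases of the class; for further cases it may hold less often.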